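How far along its path does the saddle point of this step lie, and does the step stand with the others of its class?

Start from what the drawing shows at the reacting atoms: `C/[N:2]=[N+:3](\C)[N-:6]C(=O)C(F)(F)F.C[C:9]#[CH:1]>>C[N:2]1[N:3](C)[N:6](C(=O)C(F)(F)F)[CH:1]=[C:9]1C`.

As drawn, from left to right, this step is a 1,3-dipolar cycloaddition of an azimine to an alkyne.

The azimine `C/[N:2]=[N+:3](\C)[N-:6]C(=O)C(F)(F)F` is a chain of three nitrogens. Its two ends, N2 and N6, are the reacting nitrogens, and N3 stands between them. N2 carries a methyl group and is joined to N3 by a double bond. N3 carries a second methyl group and the formal positive charge. N6 carries the formal negative charge, and on it sits a trifluoroacetyl group: a carbonyl carbon bonded directly to N6, with a trifluoromethyl group on that carbonyl carbon. So the two ends of the chain differ as drawn, with a methyl group at N2 and an acyl group at N6.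

The alkyne `C[C:9]#[CH:1]` is propyne. Its reacting atoms are the two carbons of the triple bond. C9 is the inner carbon, with a methyl group on it, and C1 is the terminal carbon, with one hydrogen on it.

Which atoms pair up? As drawn, N2 goes to C9 and N6 goes to C1. The methyl-bearing nitrogen thus meets the methyl-bearing carbon, and the acyl-bearing nitrogen meets the carbon that bears hydrogen. N2-C9 forms, and N6-C1 forms. Two bonds form and none breaks. N2-N3 drops to a single bond, and C9-C1 drops to a double bond.

The product `C[N:2]1[N:3](C)[N:6](C(=O)C(F)(F)F)[CH:1]=[C:9]1C` is a neutral five-membered ring of three nitrogens and two carbons, with one carbon-carbon double bond. Walk round it from N2, which still holds its methyl group: next comes N3 with its methyl group, then N6 with its trifluoroacetyl group, then C1 with its hydrogen, then C9 with its methyl group, and so back to N2. Every group stays on the atom that held it in the reactants, and the formal charges of the azimine are gone.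

Energies are electronic, at B3LYP-D3(BJ)/def2-SVP in the gas phase, counted from the complex of the two partners; how far a bond has come means the share made of its change in Wiberg bond order between the path's two ends.

This step's barrier is 17.5 kcal/mol and its reaction energy -47.2 kcal/mol.

The saddle point has N2-C9 at 2.15 Å (bond order 0.35) and N6-C1 at 2.16 Å (bond order 0.31).

On the mean the two forming bonds have come 31% of their way at the saddle point; the 158 steps of its class computed alike show a median of 30%, eight of ten between 28% and 32%: this step lies at the upper edge of that span, within a point of its end.

Cut in two at their median reaction energy, -51.5 kcal/mol, these steps stand so: the more downhill half has its saddle points at a median of 29%, the other half at 30%: within a point of each other: in this class the two halves do not part; this step is of the less downhill half.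

Beside two other classes computed alike, from the most downhill on, each with its median reaction energy and the median of how far the bonds have come at its saddle points: this step's own class, 158 steps: -51.5 kcal/mol, 30%; 2,117 steps of the kind a Claisen-type [3,3]-sigmatropic rearrangement of an allyl vinyl or allyl aryl ether, sulfide or amine: -16.3 kcal/mol, 44%; 34 steps of the kind a [2+2] cycloreversion of a beta-lactam to an alkene and an isocyanate: +13.8 kcal/mol, 66%.

In this step's class the bonds have come within 2 points of the class's median in eight of ten or more of the steps: so much to allow for on a next step of the class.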